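The starting structure `CC(C)[C:2]1=[CH:6][C:4](=O)[C@@H:3]1F` is a four-membered ring with a ketone carbonyl and a carbon-carbon double bond. C2 bears the isopropyl group and is double-bonded to C6, which carries one hydrogen. C6 is joined to the carbonyl carbon C4, and C4 is joined to C3. C3 carries fluorine and one hydrogen and is bonded back to C2. The second starting structure, `CC(C)[C:2]1=[CH:6][C:4](=O)[C@H:3]1F`, has the same connections and differs in the drawn configuration at C3. These structures are mirror images, and either enantiomer can take either of the paths that follow.

Both paths change the same bonds. C4-C3 breaks, and the ring opens. Comparing the drawn structures, C4-C6 rises to a double bond, C2-C3 rises to a double bond, and C6-C2 drops to a single bond. The oxygen stays on C4 throughout the drawn change, and the isopropyl group stays on C2. The fork lies in the geometry of the alkene at C2-C3. One path, `CC(C)[C:2]1=[CH:6][C:4](=O)[C@@H:3]1F>>CC(C)/[C:2]([CH:6]=[C:4]=O)=[CH:3]/F`, gives the Z-alkene `CC(C)/C(C=C=O)=C/F`. The other, `CC(C)[C:2]1=[CH:6][C:4](=O)[C@H:3]1F>>CC(C)/[C:2]([CH:6]=[C:4]=O)=[CH:3]\F`, gives the E-alkene `CC(C)/C(C=C=O)=C\F`.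

The forecaster reasoned that the contest would be decided at the transition state. It mistakenly pictured fluorine on C3 rotating outward on the Z-alkene path and inward over the breaking C4-C3 bond on the E-alkene path; in fact the Z-alkene, with fluorine cis to C6, comes from inward rotation and the E-alkene from outward rotation. The forecaster argued that the lone pairs of fluorine would repel the electrons of the breaking bond on inward rotation. It reasoned that outward rotation would keep those lone pairs clear and would let the empty orbital developing at C3 interact with the forming pi system. It thought that the isopropyl group on C2 would add to the penalty that it had assigned to the E-alkene path. The forecaster expected that the Z-alkene path would have the lower barrier, and it guessed a figure for the gap as well.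

The level is ωB97M-V/def2-TZVP//B3LYP-D3(BJ)/def2-SVP in the gas phase and the energies are given in electronic energy, unless something else is named; a barrier is counted from the reactant at its lowest located minimum. The barriers first. The blind forecast that the Z-alkene path would have the lower barrier does not hold: the barrier in electronic energy above the reactant at its lowest located minimum at ωB97M-V/def2-TZVP//B3LYP-D3(BJ)/def2-SVP in the gas phase on the Z-alkene path, 38.5 kcal/mol, is higher than that on the E-alkene path, 26.3 kcal/mol. As for the size of the separation, the blind forecast of 9.0 kcal/mol for the gap by which the Z-alkene path would lie below the other, both barriers taken in electronic energy above the reactant at its lowest located minimum at ωB97M-V/def2-TZVP//B3LYP-D3(BJ)/def2-SVP in the gas phase, came out 21.2 kcal/mol too large.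

With the two paths set side by side, the barrier in electronic energy above the reactant at its lowest located minimum at ωB97M-V/def2-TZVP//B3LYP-D3(BJ)/def2-SVP in the gas phase of the Z-alkene path lies 12.2 kcal/mol above that of the E-alkene path. The E-alkene path is favoured over the Z-alkene path, of the paths computed.

The next questions concern the two saddle points themselves: where they stand on the path, and how charge is distributed at them. The charges are IAO charges and the bond orders are of Wiberg's kind, in the IAO basis, at B3LYP-D3(BJ)/def2-SVP. Along the path from reactant to product, the transition state is central in both paths.

The charges come next, taken at the two carbons of the breaking bond. For the carbon bearing oxygen, the E-alkene path has C4 with a charge of 0.38 e at the E-alkene transition state, and the Z-alkene path has C4 with a charge of 0.40 e at the Z-alkene transition state. At the carbon bearing fluorine, the charge on C3 at the E-alkene transition state, 0.05 e, and that at the Z-alkene transition state, 0.04 e, are about the same.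

Now the two products, each set against its own reactant. The reaction energy in electronic energy between the separate, relaxed molecules of the two sides at ωB97M-V/def2-TZVP//B3LYP-D3(BJ)/def2-SVP in the gas phase on the Z-alkene path, -0.6 kcal/mol, is lower than that on the E-alkene path, 1.6 kcal/mol.

A second pair of barrier heights completes the comparison. The barrier in electronic energy above the reactant at its lowest located minimum at B3LYP-D3(BJ)/def2-SVP in the gas phase on the Z-alkene path, 35.7 kcal/mol, is higher than that on the E-alkene path, 22.6 kcal/mol.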